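`O=[C:3]=[N:4][CH3:9]`

Student: What does an amino group on C9 do to the barrier of this hydrogen shift, set against plain hydrogen at that position?

Look at the drawn structures to begin. The hydrogen member is `O=[C:3]=[N:4][CH3:9]`, the amino member `N[CH2:9][N:4]=[C:3]=O`. In both, C9 is bonded to N4 of the isocyanate group and bears H9. In the products, `O=[CH:3][N:4]=[CH2:9]` and `N/[CH:9]=[N:4]/[CH:3]=O`, the former H9 sits on C3. Between the two pictures C9-H9 breaks and C3-H9 forms, C9-N4 rises to a double bond, and N4-C3 drops to a single bond. At the saddle point the reacting atoms form a ring of four atoms. The one group that varies stands on C9 itself, an atom that gives up a bond.

From the structures alone, a forecaster reasoned that H9 would migrate with much of its electron pair toward an electrophilic C3. It expected C9 to be left short of electrons at the saddle point. The forecaster argued that the lone pair of an amino group on C9 should feed into that deficit and into the growing double bond to N4. The forecaster thought the same donation would persist in the product and would pull the saddle point down with it. It reasoned that the reactant should profit less from the lone pair. The forecaster therefore expected the amino member to have the lower barrier, by a clear margin.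

For the energies, what follows is electronic energy at B3LYP-D3/TZVP in the gas phase wherever nothing else is named, with each barrier counted from the reactant as the data set optimised it on its own. The energies are the RGD1 data set's own, at B3LYP-D3/TZVP; the set assigned each saddle point to its reaction with a trained classifier and reports no path followed from any of them at a DFT level; bond orders and charges are ours, at B3LYP-D3(BJ)/def2-SVP on the data set's geometries. On which member: the blind forecast that the amino member would have the lower barrier holds: the barrier in electronic energy at B3LYP-D3/TZVP in the gas phase (above the reactant as the data set optimised it on its own) for the hydrogen member, 90.7 kcal/mol, is higher than that for the amino member, 57.4 kcal/mol. The size of the difference comes next: the barrier in electronic energy at B3LYP-D3/TZVP in the gas phase (above the reactant as the data set optimised it on its own) of the amino member lies 33.3 kcal/mol below that of the hydrogen member. The blind forecast of 8.0 kcal/mol for the gap by which the amino member would lie below the other, both barriers taken in electronic energy at B3LYP-D3/TZVP in the gas phase (above the reactant as the data set optimised it on its own), came out 25.3 kcal/mol too small.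

Now the two transition states, bond by bond; the bond orders are of Wiberg's kind, in the IAO basis, at B3LYP-D3(BJ)/def2-SVP on the data set's geometries. The amino group stands on C9. The bond to ask about at that atom is C9-H9: the share of its change in bond order that C9-H9 has made at the transition state of the hydrogen member, 65%, and that at the transition state of the amino member, 63%, are about the same. Then the bond at the other side of the ring, C3-H9: the share of its change in bond order that C3-H9 has made at the transition state of the amino member, 46%, is smaller than that at the transition state of the hydrogen member, 55%. For both bonds averaged, the mean share of their change in bond order that the two forming and breaking bonds have made at the transition state of the hydrogen member, 60%, is larger than that at the transition state of the amino member, 54%. As to position, the transition state is central in both members. On how evenly the bonds change, the synchronicity at the transition state of the amino member, 0.85, is smaller than that at the transition state of the hydrogen member, 0.92. The product side remains: the reaction energy in electronic energy at B3LYP-D3/TZVP in the gas phase (between the molecules of the two sides, each as the data set optimised it on its own) for the hydrogen member, 21.7 kcal/mol, is higher than that for the amino member, -1.2 kcal/mol.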